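Methyl member: `Fc1ccc([N:7]=[N+:9]=[N-:5])cc1.C[C:6]#[CH:3]>>C[c:6]1[n:5][n:9][n:7](-c2ccc(F)cc2)[cH:3]1`. Hydroxymethyl member: `Fc1ccc([N:7]=[N+:9]=[N-:5])cc1.OC[C:6]#[CH:3]>>OC[c:6]1[n:5][n:9][n:7](-c2ccc(F)cc2)[cH:3]1`.

Taken from left to right as drawn, each of the two reactions is a 1,3-dipolar cycloaddition of an azide to an alkyne.

Same in both: the azide on the left-hand side, with N7 on the fluorophenyl ring, N9 in the middle of the chain and N5 at its end, and an alkyne with C3 as its terminal carbon, carrying hydrogen, and C6 as its internal carbon. The methyl member's left-hand side is that azide plus the alkyne with a methyl group on C6; the hydroxymethyl member's left-hand side is that azide plus the alkyne with a hydroxymethyl group on C6. Each right-hand side is one molecule, a triazole: a five-membered ring of N7, N9, N5, C6 and C3. Two bonds are new there, N7-C3 and N5-C6. None is gone: atoms bonded on the left-hand side stay bonded. C3-C6 is drawn as a triple bond on the left-hand side and as a ring bond on the right-hand side, and the formal charges on N9 and N5 are gone. The one changed group is the one on C6: methyl in one member, hydroxymethyl in the other. On both sides it stands directly on C6, an atom whose bonds change. The oxygen of the hydroxymethyl group is two bonds from C6.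

Which member has the lower, that is the more negative, reaction energy is said only for differences above 1.0 kcal/mol; the four numbers rest on the structures optimised at B3LYP-D3(BJ)/def2-SVP; either member's reaction energy is a difference between the separate, relaxed molecules of the two sides: right-hand side less left-hand side; what is compared throughout is the electronic reaction energy in the gas phase.

At M06-2X/def2-TZVP the reaction energy of the methyl member is -67.6 kcal/mol and that of the hydroxymethyl member -70.2 kcal/mol; the hydroxymethyl member's reaction energy is the lower of the two, by 2.6 kcal/mol.

For the reaction energy at ωB97M-V/def2-TZVP the calculation returns -71.1 kcal/mol for the methyl member and -73.6 kcal/mol for the hydroxymethyl member: the hydroxymethyl member is lower in reaction energy by 2.5 kcal/mol.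

On paper, the hydroxymethyl member's reaction forwards and the methyl member's backwards add up to an exchange, whose energy is the hydroxymethyl member's reaction energy less the methyl member's.

The step from M06-2X/def2-TZVP to ωB97M-V/def2-TZVP changes the reaction energy of the methyl member by -3.5 kcal/mol and that of the hydroxymethyl member by -3.4 kcal/mol: the difference goes from -2.6 kcal/mol to -2.5 kcal/mol, a change of 0.1 kcal/mol.

Within the class (697 counted pairs from 504 reactions), by size, reaction energies shift by 3.5 kcal/mol in the median and differences change by 0.2 kcal/mol; eight in ten differences change by no more than 0.4 kcal/mol; ranking is possible at M06-2X/def2-TZVP for 469 pairs: at ωB97M-V/def2-TZVP the ranking comes out the same in 432, opposite in none, too close to call in 37; the pairs counted for the class include this pair.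

If a further pair from the class is to be judged, take the difference at ωB97M-V/def2-TZVP to be its value at M06-2X/def2-TZVP: within 0.4 kcal/mol of that value eight times out of ten; the lower member stays the lower in 432 of 469 pairs that can be ranked; a difference changes by 0.2 kcal/mol in the median, a reaction energy on its own shifts by 3.5 kcal/mol: at least twice as much; what is measured is the change of level, not the error of either level.

The rule, applied to this pair, misses by 0.1 kcal/mol, within the 0.4 kcal/mol allowed; the ranking is the same both times: the hydroxymethyl member lies lower at M06-2X/def2-TZVP and at ωB97M-V/def2-TZVP.

How often such an estimate holds was counted on some computed cases of the class; for further cases it may hold less often.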